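The reactant `C1COC([C@H:1]([O:3][CH:8]=[CH2:4])[CH:5]=[CH2:2])O1` carries three groups on the stereocentre C1: a five-membered ring with two oxygen atoms, the vinyl group made of C5 and C2, and the oxygen O3. O3 in turn bears a second vinyl group, made of C8 and C4. Read along the chain, the reacting atoms are C4, C8, O3, C1, C5 and C2, with a methylene end at either terminus. In the product `C1COC(/[CH:1]=[CH:5]/[CH2:2][CH2:4][CH:8]=[O:3])O1` these two ends are joined and O3 sits in an aldehyde group. The bond C4-C2 forms and the bond O3-C1 breaks. C8-O3 rises to a double bond, and so does C1-C5. C4-C8 drops to a single bond, as does C5-C2. The ring with the two oxygen atoms is drawn the same on both sides of the reaction and takes no part in these changes. At the saddle point the reacting atoms form a ring of six atoms, in a boat shape. The saddle point and the minima on both sides were optimised at B3LYP-D3(BJ)/def2-SVP; every other level enters as single points on those geometries. How high is the barrier of this step, what is the reaction energy, and how does each number depend on the level that is named with it? One convention comes beforehand: unless something else is named, an energy here is an electronic energy at B3LYP-D3(BJ)/def2-SVP in the gas phase, and a barrier is counted from the reactant at its lowest located minimum. The optimisation level itself yields a 29.3 kcal/mol barrier in electronic energy above the reactant at its lowest located minimum at B3LYP-D3(BJ)/def2-SVP in the gas phase, and the step ends with a -17.4 kcal/mol reaction energy in electronic energy between the separate, relaxed molecules of the two sides at B3LYP-D3(BJ)/def2-SVP in the gas phase. What is the part of the dispersion term in this barrier? With the term left out, the calculation on the same geometries finds a 31.4 kcal/mol barrier in electronic energy above the reactant at its lowest located minimum at B3LYP/def2-SVP//B3LYP-D3(BJ)/def2-SVP in the gas phase. Stated directly, at B3LYP-D3(BJ)/def2-SVP, in electronic energy, the D3(BJ) dispersion term lowers the barrier, counted from the reactant at its lowest located minimum, by 2.1 kcal/mol. Next in line is the same functional with another basis set, which returns a 28.4 kcal/mol barrier in electronic energy above the reactant at its lowest located minimum at B3LYP-D3(BJ)/def2-TZVP//B3LYP-D3(BJ)/def2-SVP in the gas phase. Here going from B3LYP-D3(BJ)/def2-SVP to B3LYP-D3(BJ)/def2-TZVP//B3LYP-D3(BJ)/def2-SVP, in electronic energy in the gas phase, moves the barrier, counted from the reactant at its lowest located minimum, by 0.9 kcal/mol, which counts as about the same. A further functional keeps the basis set of the geometry, and going from B3LYP-D3(BJ)/def2-SVP to PBE0-D3(BJ)/def2-SVP//B3LYP-D3(BJ)/def2-SVP, in electronic energy in the gas phase, raises the barrier, counted from the reactant at its lowest located minimum, by 3.5 kcal/mol. The remaining functional appears with two basis sets. With one of them the result is a 37.0 kcal/mol barrier in electronic energy above the reactant at its lowest located minimum at M06-2X/6-311+G(d,p)//B3LYP-D3(BJ)/def2-SVP in the gas phase, beside a -16.1 kcal/mol reaction energy in electronic energy between the separate, relaxed molecules of the two sides at M06-2X/6-311+G(d,p)//B3LYP-D3(BJ)/def2-SVP in the gas phase. For that level, going from B3LYP-D3(BJ)/def2-SVP to M06-2X/6-311+G(d,p)//B3LYP-D3(BJ)/def2-SVP, in electronic energy in the gas phase, raises the barrier, counted from the reactant at its lowest located minimum, by 7.7 kcal/mol. With the other basis set, going from B3LYP-D3(BJ)/def2-SVP to M06-2X/def2-TZVP//B3LYP-D3(BJ)/def2-SVP, in electronic energy in the gas phase, raises the barrier, counted from the reactant at its lowest located minimum, by 8.4 kcal/mol.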